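In `CN(C)C(=O)[CH:5]=[N+:8]=[N-:2].C[C:4]1=[CH:1]C1>>CN(C)C(=O)[C@@H:5]1[N:8]=[N:2][C@:4]2(C)C[C@H:1]12`, the diazo carbon C5 bears one hydrogen and a dimethylamide group, attached through its carbonyl carbon. C5 is bonded to N8, which carries the formal positive charge, and the terminal N2 carries the formal negative charge. The partner is a cyclopropene: its double bond joins C4, which bears a methyl group, to C1, which bears one hydrogen, and a methylene carbon closes the three-membered ring. As drawn, from left to right, this step is a 1,3-dipolar cycloaddition of a diazo compound to an alkene. The product side holds a single molecule, a bicycle in which a five-membered ring and a three-membered ring are fused. Two bonds are new: C5-C1 forms, and N2-C4 forms. C5-N8 drops to a single bond, and C1-C4 drops to a single bond. No pair of bonded atoms comes apart. The product has no formal charge on N8 or N2. In the product, C5 bears its hydrogen, the dimethylamide group, N8 and C1. C4 bears the methyl group, the methylene carbon, N2 and C1, and C1 bears its hydrogen, the methylene carbon, C4 and C5. The drawing defines the configuration at C5, C4 and C1.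

The energies are electronic, in the gas phase; the two levels differ in how the energy is computed, not in the structures: the geometries are those of B3LYP-D3(BJ)/def2-SVP; each reaction energy is taken between the separate, relaxed molecules of the two sides. This step's reaction energy is -53.5 kcal/mol at B3LYP-D3(BJ)/def2-SVP and -48.0 kcal/mol at B3LYP-D3(BJ)/def2-TZVP; the shift is +5.5 kcal/mol. Over 719 counted steps of this class, the shift has a median of +4.7 kcal/mol, eight of ten from +3.8 kcal/mol to +6.3 kcal/mol; this step, one of those counted, lies inside that span. On a further step of the class, the class's rule gives that step's reaction energy at B3LYP-D3(BJ)/def2-TZVP as the one at B3LYP-D3(BJ)/def2-SVP plus 4.7 kcal/mol; 1.6 kcal/mol is the margin (how far that span reaches from its median); that margin is on the change of level alone. Applied to this step, the rule turns -53.5 kcal/mol into -48.8 kcal/mol (plus 4.7 kcal/mol); the calculation at B3LYP-D3(BJ)/def2-TZVP has -48.0 kcal/mol; the two values lie 0.8 kcal/mol apart, inside the margin. B3LYP-D3(BJ)/def2-TZVP puts this step's reaction energy too high: on the same geometries ωB97M-V/def2-TZVP gives -58.0 kcal/mol.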